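`CCCc1ccccc1[C:2]1=[CH:10][C:8](=[O:5])[C:4](=[O:1])[O:9]1`

The reactant is a five-membered ring. Its ring atoms run C2, C10, C8, C4, O9 and back to C2. C2 carries a benzene ring with a propyl group on the neighbouring ring carbon, and C2 is double-bonded to C10, which bears a hydrogen. C8 is a ketone carbon with O5 on it. C4 is a carbonyl carbon with O1 on it, and it sits between C8 and the ring oxygen O9. The two carbonyl carbons are bonded directly to each other, and O9 links C4 back to C2.

The step as drawn is `CCCc1ccccc1[C:2]1=[CH:10][C:8](=[O:5])[C:4](=[O:1])[O:9]1>>CCCc1ccccc1[C:2]([CH:10]=[C:8]=[O:5])=[O:9].[C-:4]#[O+:1]`. As drawn, from left to right, this step is a loss of carbon monoxide from a furan-2,3-dione to an alpha-oxoketene. O9-C4 and C4-C8 break, so C4 leaves with O1. O9-C2 rises to a double bond, C10-C2 drops to a single bond, C8-C10 rises to a double bond and C4-O1 rises to a triple bond.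

From these structures the forecaster reasoned that the link between two carbonyl carbons would be weak and would stretch readily. It argued, mistakenly, that breaking O9-C4 first would leave an unfavourable acyl anion on C4; the electron pair would in fact go with O9, leaving an acyl cation on C4. The forecaster concluded that C4-C8 would stretch ahead of O9-C4. It reasoned that carbon monoxide would be a very good leaving fragment, and it expected a central transition state. It pictured a single-stage path through one transition state. The forecaster judged that the new ketene and ketone pi bonds would repay only part of the two lost bonds, and it inferred a barrier from that shortfall.

Now to the calculation. For everything that comes below, the level is B3LYP-D3(BJ)/def2-SVP in the gas phase and the energies are given in electronic energy, unless something else is named; a barrier is counted from the minimum at the reactant end of the path. Bond orders are Wiberg bond orders in the IAO basis.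

C4 is the atom to watch on the way up, with its bonds to O9 and C8. 26% into the stretch of the path in which the bonds change, the electronic energy at B3LYP-D3(BJ)/def2-SVP in the gas phase stands at 21.6 kcal/mol above the minimum at the reactant end of the path; O9-C4 is 1.82 Å long (bond order 0.50), C4-C8 is 1.79 Å long (0.66).

Where does the transition state lie? The transition state comes at 48% of the stretch of the path in which the bonds change. The blind forecast that the transition state would be central does not hold: the two breaking bonds have made 67% of their change in bond order at the transition state, on average: by that measure (under 40% early, over 60% late) it is late; where it lies on the way, in per cent of the stretch, is another measure.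

Do the two bonds go together or one after the other? The blind forecast that C4-C8 would change before O9-C4 along the path does not hold: along the path C4-C8 lags behind O9-C4. On the shape of the energy profile, the forecast that the path would run in one stage holds: the path has a single stage.

How high is the climb? The calculation gives a barrier in electronic energy above the minimum at the reactant end of the path at ωB97M-V/def2-TZVP//B3LYP-D3(BJ)/def2-SVP in the gas phase that comes to 27.3 kcal/mol. The path itself has a barrier in electronic energy above the minimum at the reactant end of the path at B3LYP-D3(BJ)/def2-SVP in the gas phase that comes to 27.7 kcal/mol. The blind forecast of 33.0 kcal/mol for the barrier in electronic energy above the minimum at the reactant end of the path at B3LYP-D3(BJ)/def2-SVP in the gas phase was 5.3 kcal/mol too high.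

Beyond the top, the same two bonds to C4 are the ones to look at. 98% into the stretch of the path in which the bonds change, the electronic energy at B3LYP-D3(BJ)/def2-SVP in the gas phase stands at 22.6 kcal/mol above the minimum at the reactant end of the path; O9-C4 is 2.47 Å long (bond order 0.08), C4-C8 is 2.71 Å long (0.05). At 98% of that stretch the path is not yet at its end: the energy there lies 4.6 kcal/mol above the minimum at the product end of the path. The computed step has a reaction energy in electronic energy between the minima at the two ends of the path at B3LYP-D3(BJ)/def2-SVP in the gas phase that comes to 18.0 kcal/mol.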